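`C[NH:8][CH2:2][C:4](N)=[O:3].C[OH:5]`

Seeing these two structures, the forecaster pictured a single concerted rearrangement. The forecaster reasoned that the methylamino group would shift across a carbon-carbon bond, with the alcohol adding its oxygen to C2 and its proton to the carbonyl oxygen.

Let us draw what that involves. N8 carries a methyl group and is bonded to C2, C2 is joined to the carbonyl carbon C4, and C4 also carries O3 and an amino group. Labelling the board, partner A is `C[NH:8][CH2:2][C:4](N)=[O:3]`, which bears C2, O3, C4 and N8, and partner B is `C[OH:5]`, which bears O5 and H5.

The forecaster pictured a bridging nitrogen between C2 and C4, an incoming oxygen at C2 and a proton in flight toward O3, all within one small cyclic array. The forecaster judged that an array like this would be expensive to reach. The forecaster argued that the amide carbonyl would resist turning tetrahedral. The forecaster expected the product to give up the conjugation of that carbonyl with its amino group. The forecaster concluded that the step should be endothermic. From these costs the forecaster inferred a figure for the barrier. The forecaster reasoned that a step of this kind should have a late transition state, with the breaking bonds already long and the forming bonds largely in place. The forecaster expected C2-N8 to be substantially stretched at that point, because the nitrogen would be partly bridged to C4. The forecaster reasoned that a proton passing between two oxygens would go through a short, nearly symmetric arrangement. It expected O5-H5 to stretch accordingly, with H5 standing between O5 and O3.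

We leave the forecast there and take up the calculation. Let us put one convention on the board before any energy: barriers are counted from the complex of the two partners; unless something else is named they are given in electronic energy, in the gas phase, at ωB97M-V/def2-TZVP//B3LYP-D3(BJ)/def2-SVP. We ask how high the saddle point stands, and the calculation gives a barrier in electronic energy above the complex of the two partners at ωB97M-V/def2-TZVP//B3LYP-D3(BJ)/def2-SVP in the gas phase that comes to 71.7 kcal/mol. The blind forecast of 62.0 kcal/mol for the barrier in electronic energy above the complex of the two partners at ωB97M-V/def2-TZVP//B3LYP-D3(BJ)/def2-SVP in the gas phase came out 9.7 kcal/mol too low.

With the height on the board, we can look at the shape of the saddle point. Two bonds break here, O5-H5 and C2-N8, and three form, C4-N8, O3-H5 and C2-O5. The reacting atoms form a ring of six atoms at the transition state: C2, N8, C4, O3, H5 and O5.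

We begin with the carbon-nitrogen bond that has to go. The optimised structures have C2-N8 at 1.45 Å at the reactant end of the path and C2-N8 at 1.98 Å at the transition state. The forecast of 2.05 Å for C2-N8 came out 0.07 Å too long, which counts as a hit.

Next we follow the proton as it leaves O5. The path has O5-H5 at 0.98 Å at the reactant end of the path and O5-H5 at 1.10 Å at the transition state. On this bond, the forecast of 1.25 Å for O5-H5 came out 0.15 Å too long.

The same proton has an arrival to make at the carbonyl oxygen, and here we find O3-H5 at 1.40 Å and O3-H5 at 0.97 Å at the product end of the path. For the new carbon-nitrogen bond we write C4-N8 at 1.51 Å at the transition state and C4-N8 at 1.44 Å at the product end of the path. The incoming oxygen completes the set, with C2-O5 at 2.03 Å at the transition state and C2-O5 at 1.42 Å at the product end of the path.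

Lengths are one view of the ring, and we want bond orders as well, which come with a convention of their own: bond orders are Wiberg bond orders in the IAO basis and charges are IAO charges, at B3LYP-D3(BJ)/def2-SVP. C4-O3 drops to a single bond between the drawn structures. At the carbonyl we read C4-O3 with a bond order of 1.19 at the transition state. Two comparisons help us around the ring. The bond order of O3-H5 at the transition state, 0.30, is smaller than that of C4-N8, 0.81. The bond order of C2-N8 at the transition state, 0.45, is smaller than that of O5-H5, 0.57. We also look at the oxygen taking up the proton, where the charges are -0.48 e on O3 at the reactant end of the path and -0.67 e on O3 at the transition state.

Now we go bond by bond and ask how far each has come. C4-N8 has made 80% of its change in bond order, and C2-N8 has made 58% of its change in bond order. For the bonds at the incoming oxygen and the proton, C2-O5 has made 36% of its change in bond order, and O5-H5 has made 29% of its change in bond order. On the receiving side of the proton, O3-H5 has made 28% of its change in bond order.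

We can also write the sequence on the board. Along the path C4-N8 changes before C2-N8. For the proton, along the path O3-H5 and O5-H5 change together. Along the path the bonds change in one stage. On average the several forming and breaking bonds stand at 46% of their change in bond order at the transition state. The blind forecast that the transition state would be late does not hold: the saddle point is central.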